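`CO[C:4]1=[C:5](OC(C)(C)C)[CH2:3][N:9]=[N:7][CH2:1]1`

C3-N9 and C1-N7 have to break in `CO[C:4]1=[C:5](OC(C)(C)C)[CH2:3][N:9]=[N:7][CH2:1]1>>CO[C:4]([C:5](OC(C)(C)C)=[CH2:3])=[CH2:1].[N:9]#[N:7]`; which other bonds change, and what stands at the reacting atoms?

The step drawn here, read from left to right, is a retro-Diels-Alder loss of dinitrogen from a 3,6-dihydropyridazine to a diene.

The drawing has no bond to form between atoms that start apart. The reactant is a six-membered ring, running C1, C4, C5, C3, N9, N7 and back to C1, with one double bond between C4 and C5 and another between N7 and N9. C1 and C3 are methylene carbons, C1 bonded to N7 and C3 to N9. C4 carries a methoxy group and C5 a tert-butoxy group, each attached through its oxygen. N7 and N9 carry no substituent. N7-N9 rises to a triple bond in the dinitrogen product. C3-C5 rises to a double bond, C4-C1 rises to a double bond, and C5-C4 drops to a single bond. The organic product is an open-chain diene with C1 and C3 as its methylene ends and the methoxy and tert-butoxy groups on its inner carbons, C4 and C5.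

Nothing was optimised in a solvent model: the gas-phase geometries are kept, and the energy in such a model is computed on them as they are; one level serves throughout, B3LYP-D3(BJ)/def2-SVP, and the energies are electronic; every barrier is taken from the reactant at its lowest located minimum. For this step the calculation gives a barrier of 11.4 kcal/mol in the gas phase and of 12.7 kcal/mol in a conductor-like polarizable continuum model of acetonitrile, a shift of +1.3 kcal/mol with the change of medium. In the class as counted, 345 steps, the same change of medium shifts the barrier by +1.9 kcal/mol in the median, and by +0.8 kcal/mol to +2.3 kcal/mol in eight of ten; this step, itself counted, lies within that span. Where a further step of this class comes in, the barrier in the conductor-like model of acetonitrile is estimated as the one in the gas phase plus 1.9 kcal/mol; that estimate has a margin of 1.1 kcal/mol, the span's greatest distance from the median; that margin is on the change of medium alone; the margin of this class is larger than half of its median shift (1.1 kcal/mol against 1.9 kcal/mol): in eight of ten counted steps the barrier shifts the same way, by +0.8 kcal/mol at one end and +2.3 kcal/mol at the other. Carried out on this step, the rule gives 11.4 kcal/mol plus 1.9 kcal/mol, that is 13.3 kcal/mol; in the conductor-like model of acetonitrile the calculation finds 12.7 kcal/mol, a distance of 0.6 kcal/mol, inside the margin; without the 1.9 kcal/mol of the rule the gap is 1.3 kcal/mol.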